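Two groups sit on the benzene ring of the reactant in `CCOC(=O)c1ccc[c:8]([C:6](=O)[N:3]=[N+:4]=[N-:1])c1>>CCOC(=O)c1ccc[c:8]([N:3]=[C:6]=O)c1.[N:4]#[N:1]`: an ethyl ester group and an acyl azide group, with one unsubstituted ring carbon between the two ring carbons that bear them. As drawn, from left to right, this step is a Curtius rearrangement. The reactant alone is `CCOC(=O)c1ccc[c:8]([C:6](=O)[N:3]=[N+:4]=[N-:1])c1`, and the remaining three ring carbons are also unsubstituted. The ring carbon C8 bears the acyl azide group through the carbonyl carbon C6. Besides C8, C6 carries a doubly bonded oxygen and a singly bonded nitrogen, N3. This nitrogen begins a linear-drawn chain of three nitrogen atoms, N3, N4 and N1, joined by two double bonds. The central atom N4 carries a formal positive charge and the terminal atom N1 a formal negative charge, and the molecule as a whole is neutral. The reacting atoms are therefore one ring carbon, one carbonyl carbon and three nitrogens. The ethyl ester group carries no labelled atom, and none of its bonds changes. One bond forms, C8-N3, and two break, C8-C6 and N3-N4. C6-N3 rises to a double bond, and N4-N1 rises to a triple bond. N4 and N1 leave as dinitrogen, `N#N`, a neutral molecule with neither formal charge of the azide. What is new in the other product, `CCOC(=O)c1ccc[c:8]([N:3]=[C:6]=O)c1`, is the isocyanate group on the ring: C8 now bears N3, and C6 bears two double bonds, one to N3 and one to oxygen. Geometries from B3LYP-D3(BJ)/def2-SVP; on them electronic energies in the gas phase, barriers from the reactant at its lowest located minimum. 40.6 kcal/mol at B3LYP/def2-SVP, 41.0 kcal/mol at B3LYP-D3(BJ)/def2-SVP: this step's barrier moves by +0.4 kcal/mol between the two. Eight of ten of the 203 steps of its class computed alike show a move between -0.2 kcal/mol and +0.6 kcal/mol, with a median of +0.3 kcal/mol: this step lies inside that span. The class's median move, +0.3 kcal/mol, is small: what counts on a next step of this class computed alike is the allowance: the barrier at B3LYP/def2-SVP with the median added came within 0.5 kcal/mol of the barrier at B3LYP-D3(BJ)/def2-SVP in eight of ten or more of these steps. Held against this step: the sum, 40.9 kcal/mol, lies 0.1 kcal/mol from the barrier at B3LYP-D3(BJ)/def2-SVP, 41.0 kcal/mol: inside the allowance. This step's barrier is better taken from ωB97M-V/def2-TZVP, which on the same geometries gives 31.9 kcal/mol.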